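The bonds to settle in `CC(=O)OC[C:6](=O)[O:1]/[CH:8]=[CH:4]\[CH:3]=[N:2]\C>>CC(=O)OC[C:6](=O)[N:2](C)/[CH:3]=[CH:4]\[CH:8]=[O:1]` are two: N2-C6 forms and O1-C6 breaks, which carries the carbonyl carbon C6 from oxygen over to nitrogen. The starting molecule is an ester built on an open chain of five atoms: O1, C8, C4, C3 and N2. O1 is the single-bonded ester oxygen, and it sits on C8, an alkene carbon with one hydrogen. C8 is double-bonded to C4, which bears one hydrogen and is joined by a single bond to C3. C3, with one hydrogen of its own, is double-bonded to the imine nitrogen N2, and N2 carries a methyl group. C6 is the ester carbonyl carbon, and beside its doubly bonded oxygen it bears a methylene group with an acetoxy group on it. Along the chain, C8-O1 rises to a double bond, C3-C4 rises to a double bond, C4-C8 drops to a single bond and N2-C3 drops to a single bond. The product is an amide and an aldehyde in one molecule: N2 now bears the acyl carbon C6, and C8 is the aldehyde carbon.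

The numbers of 36 reactions of our own computing, each, as drawn, a 1,5-shift of an acyl group from oxygen to nitrogen, stand together on a card (a summary in numbers, counted over reactions of one class) of this reaction's class; they all start from a 3-(methylimino)prop-1-enyl carboxylate, carbonate, carbamate or thiocarbonate, a 3-(methylimino)prop-1-enyl acetate with a group at position 2, a 3-iminoprop-1-enyl acetate with a carbon group other than methyl on nitrogen, or a 3-(methylimino)prop-1-enyl carboxylate with methyl at position 1 (the carbon that bears oxygen) and a carbon group at position 3 (the imine carbon). The setting: electronic energy, ωB97M-V/def2-TZVP//B3LYP-D3(BJ)/def2-SVP, the gas phase; a barrier is measured from the minimum at the reactant end of the path. The card's barriers: median 10.2 kcal/mol; eight in ten from 7.3 kcal/mol to 15.5 kcal/mol. The card checks itself: one member is left out and estimated by the median of the rest, and so each in turn; the mean miss is 2.1 kcal/mol, and 58% of the members are met within two kcal/mol. The estimate for this reaction is 10.1 kcal/mol: the median of the members beside it. Computed, this reaction's barrier comes to 11.0 kcal/mol. That lies inside the span of the card's middle eight tenths. Estimate and calculation lie 0.9 kcal/mol apart, the estimate too low; on the mean the card errs by 2.1 kcal/mol, so this miss is the smaller. At the saddle point, N2-C6 measures 1.83 Å to 1.88 Å in eight of ten of the card's reactions, 1.84 Å by the card's estimate and 1.87 Å in the calculation; O1-C6 measures 1.50 Å to 1.60 Å in eight of ten of the card's reactions, 1.55 Å by the card's estimate and 1.52 Å in the calculation.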